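Notes to self, drawn as `C[N:6]=[N+:5]=[N-:2].CC(=O)OC[C:7]#[C:8]C>>CC(=O)OC[c:7]1[n:6](C)[n:5][n:2][c:8]1C`. On the azide, N6 carries a methyl group, N5 is the central nitrogen with the formal plus charge, and N2 is the bare end with the formal minus charge. C7 and C8 are the two carbons of the triple bond. C7 carries a methylene that links it to the oxygen of an acetate ester, and C8 carries a methyl group. Two bonds must form, N6-C7 and N2-C8. The product ring has five members, three nitrogens and two carbons. In that ring the methyl group on N6 stands next to the ester arm on C7.

As drawn, from left to right, this step is a 1,3-dipolar cycloaddition of an azide to an alkyne.

Now the forecast from the structures alone. The forecaster reasoned that the ester group sat one carbon removed from the triple bond and, mistakenly, that it could not lower the alkyne's acceptor orbital; the methylene blocks conjugation, but the ester still lowers that orbital somewhat by induction. It thought that the methyl group on C8 would be a weak donor. The forecaster judged the pair an unactivated and slow azide and alkyne. The forecaster argued that counting from the complex should add to the barrier. For the energy of the whole step, the forecaster reasoned that two new sigma bonds and an aromatic ring would make it strongly exothermic. It expected the internal alkyne to release somewhat less than a terminal one would, with the ring substituents pressing on the methyl group on N6.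

Time for numbers. Unless something else is named, barriers are counted from the complex of the two partners and given in electronic energy, in the gas phase, at ωB97M-V/def2-TZVP//B3LYP-D3(BJ)/def2-SVP. For the saddle point, the calculation arrives at a 25.5 kcal/mol barrier above the complex of the two partners, in electronic energy at ωB97M-V/def2-TZVP//B3LYP-D3(BJ)/def2-SVP in the gas phase. The blind forecast of 27.0 kcal/mol for the barrier in electronic energy above the complex of the two partners at ωB97M-V/def2-TZVP//B3LYP-D3(BJ)/def2-SVP in the gas phase lies 1.5 kcal/mol over the calculated value and counts as a hit.

Next question: what happens to that barrier when only the level changes? On the geometries optimised at B3LYP-D3(BJ)/def2-SVP, the saddle point's and those of the minima on both sides, the barrier in electronic energy above the complex of the two partners in the gas phase comes to 22.7 kcal/mol at B3LYP-D3(BJ)/def2-SVP, 26.4 kcal/mol at M06-2X/6-311+G(d,p), 25.3 kcal/mol at M06-2X/6-31G(d) and 25.5 kcal/mol at ωB97M-V/def2-TZVP. Set against the level that made the geometries, in electronic energy in the gas phase, the change from B3LYP-D3(BJ)/def2-SVP to M06-2X/6-311+G(d,p)//B3LYP-D3(BJ)/def2-SVP raises the barrier, counted from the complex of the two partners, by 3.7 kcal/mol. In electronic energy in the gas phase, the change from B3LYP-D3(BJ)/def2-SVP to M06-2X/6-31G(d)//B3LYP-D3(BJ)/def2-SVP raises the barrier, counted from the complex of the two partners, by 2.6 kcal/mol.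

One more variation before the end: the surroundings. At B3LYP-D3(BJ)/def2-SVP, in electronic energy, a conductor-like polarizable continuum model of acetonitrile in place of the gas phase moves the barrier, counted from the complex of the two partners, by 0.8 kcal/mol: the two values count as about the same. At B3LYP-D3(BJ)/def2-SVP, in electronic energy, the SMD (solvation model based on density) continuum model of acetonitrile in place of the gas phase lowers the barrier, counted from the complex of the two partners, by 1.3 kcal/mol. At B3LYP-D3(BJ)/def2-SVP, in electronic energy, a conductor-like polarizable continuum model of toluene in place of the gas phase moves the barrier, counted from the complex of the two partners, by 0.4 kcal/mol: the two values count as about the same. At B3LYP-D3(BJ)/def2-SVP, in electronic energy, the SMD (solvation model based on density) continuum model of toluene in place of the gas phase lowers the barrier, counted from the complex of the two partners, by 1.1 kcal/mol.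

Last, where the step leads. The step has a reaction energy of -71.2 kcal/mol between the minima at the two ends of the path, in electronic energy at ωB97M-V/def2-TZVP//B3LYP-D3(BJ)/def2-SVP in the gas phase. It also has a reaction energy of -68.7 kcal/mol between the minima at the two ends of the path, in electronic energy at B3LYP-D3(BJ)/def2-SVP in the gas phase. The blind forecast of -62.0 kcal/mol for the reaction energy in electronic energy between the minima at the two ends of the path at ωB97M-V/def2-TZVP//B3LYP-D3(BJ)/def2-SVP in the gas phase lies 9.2 kcal/mol over the calculated value.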